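`CCC/[C:1](C)=[S+:4]/[O-:6].C1COC([C:7]#[CH:2])O1`

C1 of the sulfine carries a propyl group and a methyl group. It is double-bonded to S4, which bears O6; S4 has a positive formal charge and O6 a negative one. The alkyne has C2 as its terminal carbon, with one hydrogen, and C7 carries a cyclic acetal group, a five-membered ring with two oxygen atoms. With labels on the reacting atoms, the step reads `CCC/[C:1](C)=[S+:4]/[O-:6].C1COC([C:7]#[CH:2])O1>>CCC[C@:1]1(C)[S:4][O:6][C:7](C2OCCO2)=[CH:2]1`.

As drawn, from left to right, this step is a 1,3-dipolar cycloaddition of a sulfine (a thiocarbonyl oxide) to an alkyne.

C1-C2 and O6-C7 are the two bonds that form, C1-S4 drops to a single bond, and C2-C7 drops from a triple to a double bond. At the transition state the reacting atoms make up a ring of five atoms.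

From these structures the forecaster reasoned that the propyl and methyl groups on C1 would raise the barrier. The forecaster judged the alkyne to be only weakly activated, since the acetal group on C7 was thought to be no conjugating group. It reasoned that the sulfine should be a comparatively weak dipole and that the alkyne should be a stiff partner of low polarity. The forecaster concluded that the barrier would be clearly higher than for an activated alkene. For the overall change, the forecaster argued that the pi bonding lost around sulfur would be weak and that the new carbon-carbon and carbon-oxygen bonds would be strong. It expected the weak sulfur-oxygen single bond to trim that gain, and it expected the step to be exothermic.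

What follows is electronic energy at ωB97M-V/def2-TZVP on geometries from B3LYP-D3(BJ)/def2-SVP in the gas phase wherever nothing else is named, with each barrier counted from the complex of the two partners.

For the climb from the complex, the calculation finds a barrier of 27.0 kcal/mol in electronic energy above the complex of the two partners at ωB97M-V/def2-TZVP//B3LYP-D3(BJ)/def2-SVP in the gas phase. The blind forecast of 23.0 kcal/mol for the barrier in electronic energy above the complex of the two partners at ωB97M-V/def2-TZVP//B3LYP-D3(BJ)/def2-SVP in the gas phase was 4.0 kcal/mol too low.

Zero-point energy is the vibrational energy that a molecule keeps even at absolute zero. With that term included, the saddle point stands at a barrier of 27.2 kcal/mol in electronic energy with zero-point energy above the complex of the two partners at ωB97M-V/def2-TZVP//B3LYP-D3(BJ)/def2-SVP in the gas phase. The next kind of energy is enthalpy, with a barrier of 26.0 kcal/mol in enthalpy above the complex of the two partners at ωB97M-V/def2-TZVP//B3LYP-D3(BJ)/def2-SVP in the gas phase. Free energy brings a barrier of 30.4 kcal/mol in free energy (harmonic, 1 atm) above the complex of the two partners at ωB97M-V/def2-TZVP//B3LYP-D3(BJ)/def2-SVP in the gas phase. Going from electronic energy to free energy (harmonic, 1 atm) at B3LYP-D3(BJ)/def2-SVP in the gas phase raises the barrier, counted from the complex of the two partners, by 3.4 kcal/mol. Once the low modes are treated separately, the calculation arrives at a barrier of 29.1 kcal/mol in free energy (low modes after Grimme, 1 atm) above the complex of the two partners at ωB97M-V/def2-TZVP//B3LYP-D3(BJ)/def2-SVP in the gas phase. A change of standard state brings a barrier of 29.1 kcal/mol in free energy (low modes after Grimme, 1 M) above the complex of the two partners at ωB97M-V/def2-TZVP//B3LYP-D3(BJ)/def2-SVP in the gas phase.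

The path ends at the product `CCC[C@@]1(C)C=C(C2OCCO2)OS1`. The geometry method returns a reaction energy in electronic energy between the minima at the two ends of the path at B3LYP-D3(BJ)/def2-SVP in the gas phase that comes to -53.9 kcal/mol. The final energies give a reaction energy in electronic energy between the minima at the two ends of the path at ωB97M-V/def2-TZVP//B3LYP-D3(BJ)/def2-SVP in the gas phase that comes to -45.6 kcal/mol. The blind forecast of -36.0 kcal/mol for the reaction energy in electronic energy between the minima at the two ends of the path at ωB97M-V/def2-TZVP//B3LYP-D3(BJ)/def2-SVP in the gas phase was 9.6 kcal/mol too high.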